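`N#CC[N:1]=[N+:6]=[N-:8].C[C:3](C1CC1)=[CH2:2]`

Five atoms make up the ring in which the bonds change: N1, N6 and N8 of the azide `N#CC[N:1]=[N+:6]=[N-:8]`, and C2 and C3 of the alkene `[CH2:2]=[C:3](C)C1CC1`. The labels place the groups. N1 is the nitrogen that carries the cyanomethyl group, N6 stands in the middle of the chain, and N8 is the terminal nitrogen. C3 carries a methyl group and a cyclopropyl group, and C2 is the methylene end. The cyano group and the cyclopropyl ring lie outside the ring of reacting atoms.

The two ends of the nitrogen chain can meet the two ends of the double bond in two ways. On the substituted carbon at substituted nitrogen path, drawn as `N#CC[N:1]=[N+:6]=[N-:8].C[C:3](C1CC1)=[CH2:2]>>C[C@:3]1(C2CC2)[N:1](CC#N)[N:6]=[N:8][CH2:2]1`, N1-C3 forms and N8-C2 forms, and the product is `C[C@@:3]1(C2CC2)[CH2:2][N:8]=[N:6][N:1]1CC#N`. There, the two atoms with groups, N1 and C3, become neighbours, and the methylene end is bonded to the terminal nitrogen. On the substituted carbon at terminal nitrogen path, drawn as `N#CC[N:1]=[N+:6]=[N-:8].C[C:3](C1CC1)=[CH2:2]>>C[C@:3]1(C2CC2)[N:8]=[N:6][N:1](CC#N)[CH2:2]1`, N1-C2 forms and N8-C3 forms, and the product is `C[C@@:3]1(C2CC2)[CH2:2][N:1](CC#N)[N:6]=[N:8]1`. There, C3 with its two groups is bonded to the terminal nitrogen. On each path two bonds form, C3-C2 drops to a single bond and N1-N6 drops to a single bond.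

What is open can be put as questions. How far apart are the atoms of each new bond at the transition state? How high is each barrier? Which path has the lower one?

Distances come now and charges then; the charges are IAO charges and the bond orders are of Wiberg's kind, in the IAO basis, at B3LYP-D3(BJ)/def2-SVP. Take the orientation that joins C3 to N1. In the optimised structure, N8-C2 at the transition state of the substituted carbon at substituted nitrogen path, 2.10 Å, is shorter than N1-C3, 2.27 Å. Now the orientation that joins C3 to N8. Here the calculation finds that N1-C2 at the transition state of the substituted carbon at terminal nitrogen path, 2.18 Å, and N8-C3, 2.18 Å, are about the same. And where do these saddle points stand along their paths? The transition state is early in both paths.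

Energies enter at this point: barriers are counted from the separated molecules; unless something else is named they are given in electronic energy, in the gas phase, at ωB97M-V/def2-TZVP//B3LYP-D3(BJ)/def2-SVP. Setting the two saddle points on one scale, the calculation finds that from the substituted carbon at substituted nitrogen path to the substituted carbon at terminal nitrogen path the barrier in electronic energy above the separated molecules at ωB97M-V/def2-TZVP//B3LYP-D3(BJ)/def2-SVP in the gas phase goes up by 1.6 kcal/mol, from 17.3 kcal/mol to 18.9 kcal/mol. For the fork set out above, the substituted carbon at substituted nitrogen path is favoured over the substituted carbon at terminal nitrogen path, of the paths computed.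

What sets the two transition states apart at the atoms of the ring? Take N1, the nitrogen with the cyanomethyl group: the charge on N1 at the transition state of the substituted carbon at substituted nitrogen path, -0.25 e, is more negative than that at the transition state of the substituted carbon at terminal nitrogen path, -0.22 e. At the terminal nitrogen, the charge on N8 at the transition state of the substituted carbon at substituted nitrogen path, -0.15 e, and that at the transition state of the substituted carbon at terminal nitrogen path, -0.15 e, are about the same.

The alkene carbons are the next atoms to look at. The transition state that joins C3 to N1 shows a charge of 0.09 e on C3 at the transition state of the substituted carbon at substituted nitrogen path and a charge of -0.30 e on C2. The transition state that joins C3 to N8 shows a charge of 0.03 e on C3 at the transition state of the substituted carbon at terminal nitrogen path and a charge of -0.26 e on C2.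

How do the two products compare? The reaction energy in electronic energy between the separate, relaxed molecules of the two sides at ωB97M-V/def2-TZVP//B3LYP-D3(BJ)/def2-SVP in the gas phase on the substituted carbon at substituted nitrogen path, -33.3 kcal/mol, is higher than that on the substituted carbon at terminal nitrogen path, -35.8 kcal/mol.

The method that supplied the geometries has barriers of its own: the barrier in electronic energy above the separated molecules at B3LYP-D3(BJ)/def2-SVP in the gas phase on the substituted carbon at substituted nitrogen path, 10.2 kcal/mol, is lower than that on the substituted carbon at terminal nitrogen path, 12.3 kcal/mol.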